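Let us put the step on the board: `N[C:1](O)=[O:5].C=[CH:3][N:9](C)C>>C=[CH:3][O:5][C@:1](N)(O)[N:9](C)C`. Two new bonds have to be made, N9-C1 and C3-O5, and N9-C3 breaks. C1-O5 drops to a single bond. Read across the arrow, the dimethylamino nitrogen N9 leaves the vinyl carbon C3 and ends up on C1, the carbon that carries the amino and hydroxyl groups, while C3 ends up on O5. C1 then has four neighbours: the amino nitrogen, the hydroxyl oxygen, O5 and N9.

At the saddle point the reacting atoms form a ring of four atoms. We have that saddle point and the minima on both sides optimised at B3LYP-D3(BJ)/def2-SVP, and every other level is a single point on those geometries. Two questions stand on the board. How high is this saddle point? And how far does that number differ from one level to the next?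

A word on how we count: barriers are counted from the separated molecules; unless something else is named they are given in electronic energy, in the gas phase, at B3LYP-D3(BJ)/def2-SVP. This step carries a 65.1 kcal/mol barrier in electronic energy above the separated molecules at B3LYP-D3(BJ)/def2-SVP in the gas phase in the calculation. The next single point brings a 63.3 kcal/mol barrier in electronic energy above the separated molecules at M06-2X/def2-TZVP//B3LYP-D3(BJ)/def2-SVP in the gas phase. The remaining level on our board gives a 62.4 kcal/mol barrier in electronic energy above the separated molecules at ωB97M-V/def2-TZVP//B3LYP-D3(BJ)/def2-SVP in the gas phase.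

Now we set each of these beside the geometry's own level, in the same order. Set against B3LYP-D3(BJ)/def2-SVP, M06-2X/def2-TZVP//B3LYP-D3(BJ)/def2-SVP lowers the barrier, counted from the separated molecules, by 1.8 kcal/mol, both in electronic energy in the gas phase. And for the other single point? Set against B3LYP-D3(BJ)/def2-SVP, ωB97M-V/def2-TZVP//B3LYP-D3(BJ)/def2-SVP lowers the barrier, counted from the separated molecules, by 2.7 kcal/mol, both in electronic energy in the gas phase.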